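On the board we have `[CH:2]#[N+:3][O-:7].COC(=O)[C:5]#[N:8]>>COC(=O)[c:5]1[o:7][n:3][cH:2][n:8]1`, and the bonds to make are C2-N8 and O7-C5. Two bonds form, and nothing in the drawing has to break outright, yet C2-N3 and N8-C5 are drawn triple on the left and stand in the ring on the right. Atoms C2, N3 and O7 come from `[CH:2]#[N+:3][O-:7]`, while C5 and N8 come from `COC(=O)[C:5]#[N:8]`, where the ester group sits on C5. In `COC(=O)[c:5]1[n:8][cH:2][n:3][o:7]1` that ester group stands on C5, between O7 and N8.

As drawn, from left to right, this step is a 1,3-dipolar cycloaddition of a nitrile oxide to a nitrile.

At the saddle point the reacting atoms form a ring of five atoms. We take that saddle point and the minima on both sides as optimised at B3LYP-D3(BJ)/def2-SVP, in the gas phase, and every other level today is a single point on those geometries. Two things are open. How high does the saddle point stand above the starting molecules? And how far does that number differ from level to level?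

Barriers are counted from the separated molecules; unless something else is named they are given in electronic energy, in the gas phase, at B3LYP-D3(BJ)/def2-SVP. We begin where the structures were optimised, and the calculation finds a barrier in electronic energy above the separated molecules at B3LYP-D3(BJ)/def2-SVP in the gas phase that comes to 10.4 kcal/mol. From one end of the step to the other, we write down a -56.9 kcal/mol reaction energy in electronic energy between the separate, relaxed molecules of the two sides at B3LYP-D3(BJ)/def2-SVP in the gas phase.

Two levels remain, one functional with two basis sets, and we take them one basis set after another. The next name on the board is M06-2X/6-31G(d). Its single points yield a barrier in electronic energy above the separated molecules at M06-2X/6-31G(d)//B3LYP-D3(BJ)/def2-SVP in the gas phase that comes to 14.1 kcal/mol. For the two ends of the step we note a -65.5 kcal/mol reaction energy in electronic energy between the separate, relaxed molecules of the two sides at M06-2X/6-31G(d)//B3LYP-D3(BJ)/def2-SVP in the gas phase. Going from B3LYP-D3(BJ)/def2-SVP to M06-2X/6-31G(d)//B3LYP-D3(BJ)/def2-SVP, in electronic energy in the gas phase, raises the barrier, counted from the separated molecules, by 3.7 kcal/mol.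

Now we write up M06-2X/6-311+G(d,p). Here the saddle point comes out with a barrier in electronic energy above the separated molecules at M06-2X/6-311+G(d,p)//B3LYP-D3(BJ)/def2-SVP in the gas phase that comes to 15.6 kcal/mol. The two ends of the step now carry a -59.1 kcal/mol reaction energy in electronic energy between the separate, relaxed molecules of the two sides at M06-2X/6-311+G(d,p)//B3LYP-D3(BJ)/def2-SVP in the gas phase. Going from B3LYP-D3(BJ)/def2-SVP to M06-2X/6-311+G(d,p)//B3LYP-D3(BJ)/def2-SVP, in electronic energy in the gas phase, raises the barrier, counted from the separated molecules, by 5.2 kcal/mol.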